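What exactly comes apart, and between which atoms, when this bridged molecule turns into two?

Begin with the groups at the reacting atoms in the reaction as drawn: `CC(=O)c1ccc([C:1]2=[CH:5][C@@H:2]3O[C@H:8]2[CH:3]=[CH:4]3)cc1>>CC(=O)c1ccc([C:1]#[CH:5])cc1.o1[cH:2][cH:4][cH:3][cH:8]1`. C1 carries a benzene ring with an acetyl group para to it, and C5, its double-bond partner, carries one hydrogen. C2 and C8 are the two bridgeheads: each has one hydrogen and a bond to the same oxygen atom. The step drawn here, read from left to right, is a retro-Diels-Alder loss of an alkyne from a 7-oxanorbornadiene to a furan.

Now take the molecules one at a time. On the left stands the single reactant, `CC(=O)c1ccc([C:1]2=[CH:5][C@H:2]3[CH:4]=[CH:3][C@@H:8]2O3)cc1`. Its carbon skeleton is a six-membered ring, spanned by a one-atom oxygen bridge. Going round that ring, C1 is joined to C5, C5 to C2, C2 to C4, C4 to C3, C3 to C8 and C8 back to C1, with double bonds at C1-C5 and C4-C3. C2 and C8 are drawn as stereocentres.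

On the right stand two molecules. One is `[CH:5]#[C:1]c1ccc(C(C)=O)cc1`, a terminal alkyne built on C1 and C5. The other is furan, `c1ccoc1`, a five-membered ring of four carbons and one oxygen, with no stereocentre drawn. All three molecules are drawn neutral.

Between atoms that are unbonded on the left, the right side has no new bond. C2-C5 breaks, and C8-C1 breaks. C1-C5 rises to a triple bond. C2-C4 rises to a double bond, and so does C3-C8, while C4-C3 drops to a single bond.

All energies are electronic energies in the gas phase; by reaction energy is meant the difference between the separate, relaxed molecules of the two sides; one set of geometries, optimised at B3LYP-D3(BJ)/def2-SVP, serves both levels. The reaction energy of this step is 12.6 kcal/mol at B3LYP-D3(BJ)/def2-SVP, 8.0 kcal/mol at B3LYP-D3(BJ)/def2-TZVP: the reaction energy shifts by -4.6 kcal/mol. In this class, with 242 steps counted, the median shift is -4.5 kcal/mol and eight of ten fall between -6.1 kcal/mol and -3.8 kcal/mol; among those counted, this step lies inside that span. On a further step of the class, the class's rule gives its reaction energy at B3LYP-D3(BJ)/def2-TZVP as the one at B3LYP-D3(BJ)/def2-SVP less 4.5 kcal/mol, allowing 1.6 kcal/mol, that span's farthest reach from its median; that margin is on the change of level alone. For this step the rule yields 12.6 kcal/mol less 4.5 kcal/mol, that is 8.1 kcal/mol, where B3LYP-D3(BJ)/def2-TZVP gives 8.0 kcal/mol, 0.1 kcal/mol away, inside the margin.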